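At the reactant end of the path stands `CC1(C)N[C@H:7]1[C:5]#[N:9]`. A three-membered ring holds a nitrogen atom, a carbon atom with two methyl groups, and C7. C7 carries one hydrogen atom and the cyano group, and it is joined to that group through C5. N9 is the outer end of the group, triply bonded to C5 and to nothing else.

The product is `CC1(C)N[C@H:7]1[N+:9]#[C-:5]`. The ring, the two methyl groups and the hydrogen atom on C7 are drawn as they were. What differs is the end by which the two-atom group hangs on C7. Now N9 is the atom next to C7 and has a formal positive charge, while C5 is the outer atom and has a formal negative charge. The triple bond between C5 and N9 is drawn on both sides.

So two bonds have to change. C7-N9 forms. C7-C5 breaks. The three reacting atoms C7, C5 and N9 make up a small ring of their own in the transition state, with the group swinging round on C7.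

Three things are open. Where along the way does the transition state lie? How high is it? Do the two bonds change in one go, or in separate stages?

A word on the measures is needed. For every count of bonding below, by bond order is meant the Wiberg bond order in the IAO basis. For the energies, the level is B3LYP-D3(BJ)/def2-SVP in the gas phase and the energies are given in electronic energy, unless something else is named; a barrier is counted from the minimum at the reactant end of the path.

The place of the top comes next. The calculation finds that the transition state comes at 41% of the stretch of the path in which the bonds change. On the same matter, judged by how far the bond changes have come, the transition state is central.

What do C7, C5 and N9 look like at that top? Both ends of the group are within reach of C7 there, and the two distances to C7 are the thing to look at. In the calculation, 41% into the stretch of the path in which the bonds change, the electronic energy at B3LYP-D3(BJ)/def2-SVP in the gas phase stands at 61.6 kcal/mol above the minimum at the reactant end of the path; C7-N9 is 1.81 Å long (bond order 0.42), C7-C5 is 1.72 Å long (0.60).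

How high is the top? The calculation gives a 61.6 kcal/mol barrier in electronic energy above the minimum at the reactant end of the path at B3LYP-D3(BJ)/def2-SVP in the gas phase. On the same geometries the second method gives a 58.0 kcal/mol barrier in electronic energy above the minimum at the reactant end of the path at ωB97M-V/def2-TZVP//B3LYP-D3(BJ)/def2-SVP in the gas phase.

Now the question of stages. The calculation finds that along the path the bonds change in one stage. For each bond there is also a mark of its own on the path: C7-C5 reaches half of its change at 45% of the stretch of the path in which the bonds change, and C7-N9 reaches half of its change at 49% of that stretch.

What remains is the product side of the stretch. There the thing to look at is the distance between C7 and the carbon atom that is on its way to the outer position, next to the bond from C7 to the nitrogen atom. The energy at that place is of interest too, counted as before. According to the calculation, 97% into the stretch of the path in which the bonds change, the electronic energy at B3LYP-D3(BJ)/def2-SVP in the gas phase stands at 39.2 kcal/mol above the minimum at the reactant end of the path; C7-N9 is 1.46 Å long (bond order 0.92), C7-C5 is 2.27 Å long (0.06).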